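What happens to the barrier of this ring-forming addition when the fluorine beside the aldehyde is replaced by an ethoxy group?

Start with the drawing. The fluoro member is `CO[c:7]1[cH:1][cH:3]o[cH:8]1.FC[CH:9]=[O:6]>>CO[C:7]1=[CH:1][C@@H:3]2O[C@H:8]1[O:6][C@@H:9]2CF`. The ethoxy member uses `CCOC[CH:9]=[O:6]` where this one uses `[O:6]=[CH:9]CF`, and the partner `CO[c:7]1[cH:1][cH:3]o[cH:8]1` stays as it is. Two bonds form, C3-C9 and C8-O6. In the drawn product, C9-O6, C1-C3 and C7-C8 drop to single bonds and C1-C7 rises to a double bond. The methoxy group sits on C7, next to C8. The fluorine or the ethoxy group sits on the methylene carbon attached to C9. The change therefore stands one atom away from a reacting atom, and it touches no reacting atom itself.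

From the structures one would expect the furan to give electrons and the carbonyl to receive them. A more electrophilic C9 should then mean a lower barrier. The forecaster reasoned that fluorine would drain density from C9 and O6. It expected the ethoxy group to pull the same way, only more weakly. The forecaster reasoned too that the ethoxy group would take up more room. It concluded that the fluoro member would have the lower barrier, and it expected the gap to stay limited because the group stands one atom away from C9.

Unless the sentence names something else, read every energy as electronic energy at ωB97M-V/def2-TZVP on geometries from B3LYP-D3(BJ)/def2-SVP in the gas phase and every barrier as measured from the separated molecules. On the direction of the effect, the blind forecast that the fluoro member would have the lower barrier holds: the barrier in electronic energy above the separated molecules at ωB97M-V/def2-TZVP//B3LYP-D3(BJ)/def2-SVP in the gas phase for the ethoxy member, 22.8 kcal/mol, is higher than that for the fluoro member, 20.7 kcal/mol. The blind forecast of 2.5 kcal/mol for the gap by which the fluoro member would lie below the other, both barriers taken in electronic energy above the separated molecules at ωB97M-V/def2-TZVP//B3LYP-D3(BJ)/def2-SVP in the gas phase, came out 0.4 kcal/mol too large, which counts as a hit. Going from one group to the other, the barrier in electronic energy above the separated molecules at ωB97M-V/def2-TZVP//B3LYP-D3(BJ)/def2-SVP in the gas phase of the ethoxy member lies 2.1 kcal/mol above that of the fluoro member.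

Now look at each transition state, one bond at a time. By bond order is meant the Wiberg bond order in the IAO basis, by charge the IAO charge, at B3LYP-D3(BJ)/def2-SVP. C3-C9 is the new bond at the carbon beside the swapped group, and C8-O6 is the other new bond. C3-C9 is further along than C8-O6 at the transition state of the fluoro member, and C3-C9 is further along than C8-O6 at the transition state of the ethoxy member. Setting the two saddle points next to each other, the two members are about the same in the share of its change in bond order that C3-C9 has made, the share of its change in bond order that C8-O6 has made, the charge on C3, the charge on C8, the charge on C9 and the charge on O6, all at the transition state. As for their place on the path, the transition state is central in both members.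

Then comes the end of the step, where the reaction energy in electronic energy between the separate, relaxed molecules of the two sides at ωB97M-V/def2-TZVP//B3LYP-D3(BJ)/def2-SVP in the gas phase for the ethoxy member, -4.6 kcal/mol, is higher than that for the fluoro member, -6.5 kcal/mol. You can also look at the method that supplied the geometries, to see how the barriers stand there: the barrier in electronic energy above the separated molecules at B3LYP-D3(BJ)/def2-SVP in the gas phase for the ethoxy member, 20.1 kcal/mol, is higher than that for the fluoro member, 18.2 kcal/mol.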